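`C[C:7]#[N+:8][S-:4].C[C:9](C)=[CH:5]C1CC1`

Take a look at the two alkenes as drawn, class. In both, C9 carries two methyl groups, and C5, at the other end of the double bond, carries one hydrogen and the group we vary: a cyclopropyl ring in `CC(C)=CC1CC1`, a formyl group in `CC(C)=CC=O`. Both meet the same partner, `C[C:7]#[N+:8][S-:4]`, whose carbon C7 bears a methyl group and whose sulfur S4 is joined to N8. You can follow the cyclopropyl case in `C[C:7]#[N+:8][S-:4].C[C:9](C)=[CH:5]C1CC1>>C[C:7]1=[N:8][S:4][C:9](C)(C)[C@@H:5]1C1CC1`. Where does the change sit? Directly on a reacting atom. C7-C5 forms at C5 itself, S4-C9 forms at C9, C5-C9 drops to a single bond, and C7-N8 drops from a triple to a double bond. The product in each case holds a ring of five atoms.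

What would you expect from the structures alone? The forecaster reasoned that this partner should seek an alkene with a lowered empty orbital. The forecaster expected the formyl group to do that and to make C9 the electron-poor site that S4 attacks. It reasoned that the cyclopropyl group would do little to lower the empty orbital. The forecaster concluded that the formyl member would have the lower barrier, and it also guessed the size of the gap.

Barriers are counted from the separated molecules; unless something else is named they are given in electronic energy, in the gas phase, at ωB97M-V/def2-TZVP//B3LYP-D3(BJ)/def2-SVP. The blind forecast that the formyl member would have the lower barrier holds: the barrier in electronic energy above the separated molecules at ωB97M-V/def2-TZVP//B3LYP-D3(BJ)/def2-SVP in the gas phase for the cyclopropyl member, 12.2 kcal/mol, is higher than that for the formyl member, 6.1 kcal/mol. On the size of the gap, the blind forecast of 4.0 kcal/mol for the gap by which the formyl member would lie below the other, both barriers taken in electronic energy above the separated molecules at ωB97M-V/def2-TZVP//B3LYP-D3(BJ)/def2-SVP in the gas phase, came out 2.1 kcal/mol too small. Between the two members, the barrier in electronic energy above the separated molecules at ωB97M-V/def2-TZVP//B3LYP-D3(BJ)/def2-SVP in the gas phase of the cyclopropyl member lies 6.1 kcal/mol above that of the formyl member. You can set beside that a second comparison: the barrier in electronic energy above the separated molecules at B3LYP-D3(BJ)/def2-SVP in the gas phase for the cyclopropyl member, 7.4 kcal/mol, is higher than that for the formyl member, 2.8 kcal/mol.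

Now turn to each transition state, and judge for yourself what you see there. By bond order is meant the Wiberg bond order in the IAO basis, by charge the IAO charge, at B3LYP-D3(BJ)/def2-SVP. How far have the two new bonds, C7-C5 and S4-C9, come? The transition state is early in both members, and the mean share of their change in bond order that the two forming bonds have made at the transition state of the cyclopropyl member, 27%, is smaller than that at the transition state of the formyl member, 33%.

Next, ask about the atom that carries the group. What charge sits on C5? The charge on C5 at the transition state of the cyclopropyl member, -0.18 e, is more positive than that at the transition state of the formyl member, -0.25 e. Move across the forming bond to C7, the atom that meets C5. There, the charge on C7 at the transition state of the cyclopropyl member, 0.13 e, is more negative than that at the transition state of the formyl member, 0.17 e. And what about C9, and how evenly the bonds change? The two members are about the same in the charge on C9 and the synchronicity, all at the transition state.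

Where does each step end, once the ring has closed? The reaction energy in electronic energy between the separate, relaxed molecules of the two sides at ωB97M-V/def2-TZVP//B3LYP-D3(BJ)/def2-SVP in the gas phase for the cyclopropyl member, -49.5 kcal/mol, is lower than that for the formyl member, -45.4 kcal/mol.

Now go back to the transition state and read S4, at the other end of the partner from C7. The charge on S4 at the transition state of the formyl member, 0.03 e, is more positive than that at the transition state of the cyclopropyl member, -0.05 e. Does the charge on S4 go along with the barrier in this pair?

In this pair the lower barrier in electronic energy above the separated molecules at ωB97M-V/def2-TZVP//B3LYP-D3(BJ)/def2-SVP in the gas phase goes with the more positive charge on S4 at the transition state.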